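Start with the groups that sit on the reacting atoms as you read this reaction: `C[C:1]1(O)[NH:5][C:3](=O)[CH2:2]1>>[H]/[N:5]=[C:1](/C)O.O=[C:3]=[CH2:2]`. The class of this step gathers steps that start from one molecule, drawn from two public data sets and recomputed at one level, in each of which, as here, a carbon-carbon bond breaks, a carbon-nitrogen bond breaks, a carbon-carbon single bond becomes a double bond and a carbon-nitrogen single bond becomes a double bond. In the steps of one class the same bonds change and the same ones share an atom; the members have at most 9 non-hydrogen atoms.

What do you see on the left? A four-membered lactam, with C1, C2, C3 and N5 as its ring atoms. C1 carries a methyl group and a hydroxyl group, and it is bonded to the methylene carbon C2 and to the ring nitrogen N5. C3 is the carbonyl carbon, bonded to C2 and to N5, and N5 bears one hydrogen. Which ring bonds are lost? C1-C2 breaks and N5-C3 breaks, and you can check on the drawing that these two bonds share no atom. What becomes of the other two ring bonds? C2-C3 rises to a double bond, and C1-N5 rises to a double bond. At the transition state, the reacting atoms form a ring of four atoms. And what do you have on the right? Two separate molecules: ketene, where C3 now bears a double bond to its oxygen and another to the methylene carbon C2, and the imidic acid form of acetamide, where C1 now bears a double bond to N5 beside its hydroxyl group.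

In this class one molecule passes through the saddle point; its barriers here are measured from the minimum at the reactant end of the path, at B3LYP-D3(BJ)/def2-SVP, gas phase, on that level's own geometries and harmonic frequencies. Vibrations keep half a quantum each even at absolute zero: the zero-point energy; its change on the way to the saddle point goes into the barrier. The electronic barrier of this step, 43.3 kcal/mol, becomes 41.6 kcal/mol with zero-point energy: the correction amounts to -1.7 kcal/mol. In the 77 steps counted for this class the median correction is -3.1 kcal/mol, four in five from -3.9 kcal/mol to -1.9 kcal/mol; this step's correction lies over that range. For a further step of the class: its electronic barrier less 3.1 kcal/mol, margin 1.2 kcal/mol: enough in at least four of five counted steps. Here: 43.3 kcal/mol less 3.1 kcal/mol leaves 40.2 kcal/mol, against 41.6 kcal/mol computed: 1.4 kcal/mol apart, outside the margin.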